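`CC(C)(C)[N:5]=[N+:9]=[N-:4].COC[CH:3]=[CH2:7]>>COC[C@H:3]1[N:4]=[N:9][N:5](C(C)(C)C)[CH2:7]1`

`c1ccc(C[N:5]=[N+:9]=[N-:4])cc1.COC[CH:3]=[CH2:7]>>COC[C@H:3]1[N:4]=[N:9][N:5](Cc2ccccc2)[CH2:7]1`

Read from left to right, both reactions drawn here are of one class: each is a 1,3-dipolar cycloaddition of an azide to an alkene.

Both the tert-butyl member and the benzyl member use the same alkene, allyl methyl ether. Its double bond joins C3 and C7. C7 is the terminal methylene end, and C3 carries one hydrogen and the methoxymethyl side chain. The partner in each reaction is an organic azide, a chain of three nitrogens: N5 carries a carbon group, N9 in the middle has the formal plus charge, and N4 at the other end has the formal minus charge.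

Two bonds form in both reactions: N5-C7 and N4-C3. No bond breaks outright. C7-C3 drops to a single bond, and N5-N9 drops to a single bond.

The one group that changes is the substituent on N5, which stands directly on an atom that takes part in a new bond. In the tert-butyl member, that substituent is attached through a carbon bearing three methyl groups. In the benzyl member, it is attached through a methylene carbon bearing a phenyl ring.

Each product is a triazoline, a ring of five atoms: three nitrogens in a row and two carbons. In that ring, N4 and N9 are joined by a double bond, and the methoxymethyl side chain stands on C3.

One set of geometries, from the gas phase, serves both media; a barrier means, for both members, the height above the separated molecules; a gap is called only where it is larger than 1.0 kcal/mol; the numbers compared are electronic energies at B3LYP-D3(BJ)/def2-SVP.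

The barriers in the gas phase are 14.3 kcal/mol for the tert-butyl member and 10.1 kcal/mol for the benzyl member; the gap is 4.2 kcal/mol, and the lower barrier is the benzyl member's.

The tert-butyl member's barrier stands at 14.9 kcal/mol and the benzyl member's at 11.4 kcal/mol in a conductor-like polarizable continuum model of toluene: the two lie 3.5 kcal/mol apart, and the benzyl member has the lower barrier.

From the gas phase to the conductor-like model of toluene the tert-butyl member's barrier moves by +0.6 kcal/mol and the benzyl member's by +1.3 kcal/mol; the benzyl member's barrier less the tert-butyl member's makes a gap of -4.2 kcal/mol before the change and of -3.5 kcal/mol after, a move of 0.7 kcal/mol.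

For the 490 pairs counted in this class, which 505 reactions make up, by size, the median move is 0.8 kcal/mol for a barrier and 0.3 kcal/mol for a gap, and eight gaps of ten move by 0.6 kcal/mol or less; among the 278 pairs with a called gap in the gas phase the order is the same in the conductor-like model of toluene for 253, the other way round for none and too close to call for 25; the count takes in this pair too.

Where a further pair of the class comes in, carry the gap over from the gas phase to the conductor-like model of toluene unchanged and allow 0.6 kcal/mol, which covers eight cases of ten; the barriers themselves move at least twice as far: 0.8 kcal/mol in the median against 0.3 kcal/mol; how true the continuum model is lies outside these numbers.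

This pair's gap moves by 0.7 kcal/mol, beyond the allowance of 0.6 kcal/mol; the pair's order holds: the benzyl member has the lower barrier in the gas phase and in the conductor-like model of toluene.

How often such an estimate holds was counted on some computed cases of the class; for further cases it may hold less often.

With the geometries unchanged, a better level, ωB97M-V/def2-TZVP, gives gas-phase barriers of 19.8 kcal/mol for the tert-butyl member and 17.9 kcal/mol for the benzyl member.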